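In `C[C:5](=[O:1])[N-:2][N+:6]#[C:3]C(F)F>>C[c:5]1[o:1][c:3](C(F)F)[n:6][n:2]1` one bond has to be made, C3-O1, and no bond has to be broken outright. The reactant is an open chain carrying two opposite formal charges on neighbouring nitrogen atoms. C5 bears a methyl group and a double bond to O1, and it is singly bonded to N2, which holds the formal negative charge. N2 is bonded to N6, which holds the formal positive charge and a triple bond to C3, and C3 bears a difluoromethyl group. The carbonyl oxygen O1 attacks C3, the carbon at the other end of the chain, and C3-O1 forms, closing a five-membered ring of O1, C5, N2, N6 and C3. In the same step C5-O1 drops to a single bond, N2-C5 rises to a double bond and C3-N6 drops to a double bond. O1 now bears two carbons, C3 and C5, and the product carries no formal charge.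

We have computed 30 reactions of this reaction's class ourselves and counted them into a card (a summary in numbers, counted over reactions of one class); as drawn, each of them is a ring closure of an N-acyl nitrile imine to a 1,3,4-oxadiazole; all of them start from a nitrile imine whose nitrile carbon bears a carbon group and whose end nitrogen bears an acyl group, an alkoxycarbonyl group or a carbonyl group with a group bound through sulfur. At ωB97M-V/def2-TZVP//B3LYP-D3(BJ)/def2-SVP in the gas phase, all energies are electronic; a barrier counts from the minimum at the reactant end of the path. 4.9 kcal/mol is the card's median barrier, and 4.3 kcal/mol to 5.7 kcal/mol holds eight of ten of its barriers. As an estimate for a member left out, the median of the others has a mean absolute error of 0.6 kcal/mol; for 93% of the members it lies within two kcal/mol. The other members' median gives this reaction 4.9 kcal/mol. For this reaction the calculation gives a barrier of 5.1 kcal/mol. This reaction's barrier falls inside the span of eight of ten of the card's barriers. By 0.2 kcal/mol the estimate is too low: a miss smaller than the card's mean error, 0.6 kcal/mol. At the saddle point, for C3-O1 the card's middle eight tenths run from 2.26 Å to 2.33 Å, the card's estimate is 2.32 Å, the calculated length 2.32 Å.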